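`O=[C:2]1[CH:4]=[CH:9][C@@H:3]1C(F)(F)F>>O=[C:2]=[CH:4]/[CH:9]=[CH:3]/C(F)(F)F`

`O=[C:2]1[CH:4]=[CH:9][C@H:3]1c1cccnc1>>O=[C:2]=[CH:4]/[CH:9]=[CH:3]/c1cccnc1`

As drawn, from left to right, either reaction is an electrocyclic ring opening of a cyclobutenone to a vinylketene.

The trifluoromethyl member and the 3-pyridyl member share the same core: a four-membered carbon ring that holds a ketone carbonyl and one ring double bond. In both drawings, the carbonyl carbon C2 is bonded to the oxygen, to C4 and to C3; C4 is doubly bonded to C9; and C9 is singly bonded to C3, the ring carbon that carries one hydrogen and the varied group. In both reactions C2-C3 breaks, and no two atoms that were apart become bonded. C2-C4 rises to a double bond, C9-C3 rises to a double bond, and C4-C9 drops to a single bond. The one group that is changed stands on C3. In the trifluoromethyl member it is a carbon bearing three fluorines; in the 3-pyridyl member it is a pyridine ring, attached through a ring carbon with one carbon between it and the nitrogen. C3 is an end of the bond that breaks, so the group stands directly on an atom that loses a bond. The products are open chains, with the ketene unit of oxygen, C2 and C4 at one end and C3 with its group at the other.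

Every barrier below is computed at B3LYP-D3(BJ)/def2-SVP in the gas phase; at 1.0 kcal/mol or less a gap counts as too close to call; both members' barriers are counted from the reactant at its lowest located minimum; no structure is optimised anew for the other kind of energy: geometries and harmonic frequencies are those of B3LYP-D3(BJ)/def2-SVP; the zero-point-corrected energy is the electronic energy plus the zero-point energy of the harmonic vibrations.

The barriers in electronic energy are 23.5 kcal/mol for the trifluoromethyl member and 18.7 kcal/mol for the 3-pyridyl member; between the two lies a gap of 4.8 kcal/mol, the 3-pyridyl member being the lower.

The trifluoromethyl member comes to a barrier of 21.7 kcal/mol in the zero-point-corrected energy, the 3-pyridyl member to one of 17.1 kcal/mol; the gap is 4.6 kcal/mol, and the lower barrier is the 3-pyridyl member's.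

From electronic energy to the zero-point-corrected energy the trifluoromethyl member's barrier moves by -1.8 kcal/mol and the 3-pyridyl member's by -1.6 kcal/mol; the gap between the two, counted as the 3-pyridyl member's barrier less the trifluoromethyl member's, changes from -4.8 kcal/mol to -4.6 kcal/mol, by 0.2 kcal/mol.

For the 350 pairs counted in this class, which 307 reactions make up, the median size of a barrier's move is 1.7 kcal/mol, that of a gap's move 0.1 kcal/mol; 0.2 kcal/mol or less holds for eight of ten gaps; of the 237 pairs whose gap is called in electronic energy, the order is kept in the zero-point-corrected energy by 230, turned round by none and too close to call for 7; this pair is one of those counted.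

Where a further pair of the class comes in, the gap in electronic energy stands for the gap in the zero-point-corrected energy, give or take 0.2 kcal/mol in eight cases of ten; the barriers themselves move at least twice as far: 1.7 kcal/mol in the median against 0.1 kcal/mol; the 0.2 kcal/mol comes from the spread of the gaps' moves and holds nothing of the error of the harmonic treatment.

For this pair the gap's move is 0.2 kcal/mol: within the 0.2 kcal/mol of eight in ten; and the order stands: the lower barrier is the 3-pyridyl member's in electronic energy and in the zero-point-corrected energy.

How often such an estimate holds was counted on some computed cases of the class; for further cases it may hold less often.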